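At the reactant end of the path stand two separate molecules, and the step as drawn joins them into one ring: `C/[N+:6]([CH2-:1])=[CH:9]/[C:2](C)=O.FC(F)C[C:4]#[CH:3]>>C[N:6]1[CH2:1][CH:3]=[C:4](CC(F)F)[C@H:9]1[C:2](C)=O`.

Read the left side atom by atom. In the charged molecule, N6 carries the positive formal charge and a methyl group. N6 is joined by a single bond to C1, a methylene end with the negative formal charge, and by a double bond to C9. C9 bears one hydrogen and C2, a carbonyl carbon that also carries a methyl group. In the neutral molecule, C3 is the terminal alkyne carbon with its hydrogen. C4 is the inner alkyne carbon, joined by a triple bond to C3 and carrying a methylene group that leads on to a carbon with two fluorines.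

Two bonds form: C9-C4 and C1-C3. The drawn product holds a five-membered ring with one nitrogen. On the right of the arrow, C4-C3 is a double bond, C4 still carries its fluorinated side chain, and N6 and C9 are joined by a single bond.

The step drawn here, read from left to right, is a 1,3-dipolar cycloaddition of an azomethine ylide to an alkyne.

Bond orders are Wiberg bond orders in the IAO basis. For the energies, the setting, unless another is named: electronic energy, B3LYP-D3(BJ)/def2-SVP, the gas phase, with a barrier measured from the complex of the two partners. How far apart do C9 and C4, and C1 and C3, stand near the start of the stretch in which the bonds change? 2% of the way along the stretch of the path in which the bonds change, the electronic energy at B3LYP-D3(BJ)/def2-SVP in the gas phase lies 6.4 kcal/mol above the complex of the two partners; C9-C4 measures 2.85 Å (bond order 0.05), C1-C3 measures 2.71 Å (0.06).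

With C9-C4 and C1-C3 both still to form, where does the transition state lie on that stretch? The transition state is reached at 31% of the stretch of the path in which the bonds change.

How high is the transition state that joins C1 to C3 and C9 to C4? The calculation gives a barrier of 10.7 kcal/mol in electronic energy above the complex of the two partners at B3LYP-D3(BJ)/def2-SVP in the gas phase. Beside it stands a barrier of 11.9 kcal/mol in electronic energy above the complex of the two partners at ωB97M-V/def2-TZVP//B3LYP-D3(BJ)/def2-SVP in the gas phase.

How far have the bond changes at C1, C3, C4 and C9 come at the transition state? Judged by how far the bond changes have come at the transition state, 24% on average (under 40% early, over 60% late), the transition state is early; the per cent of the stretch says where it lies on the way, which is another measure. The path has a single stage.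

What do C9-C4 and C1-C3 look like near the other end of that stretch? 99% of the way along the stretch of the path in which the bonds change, the electronic energy at B3LYP-D3(BJ)/def2-SVP in the gas phase lies 44.1 kcal/mol below the complex of the two partners; C9-C4 measures 1.60 Å (bond order 0.92), C1-C3 measures 1.53 Å (1.00). At 99% of that stretch the path is not yet at its end: the energy there lies 16.0 kcal/mol above the minimum at the product end of the path. For the step as a whole, the calculation arrives at a reaction energy that comes to -60.1 kcal/mol in electronic energy between the minima at the two ends of the path at B3LYP-D3(BJ)/def2-SVP in the gas phase.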